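The forecaster pictured a concerted dipolar cycloaddition, with the three azide nitrogens as the dipole and the alkene as the dipolarophile. Let us put the two molecules on the board: partner A is `[N-:1]=[N+:5]=[N:8]c1c(F)c(F)c(F)c(F)c1F`, which bears N1, N5 and N8, and partner B is `[CH2:6]=[C:7](C)C`, which bears C6 and C7. N8 carries the pentafluorophenyl ring, C7 carries the two methyl groups, and C6 is the methylene end. We draw the new bonds N8-C6 and N1-C7, and the product is a five-membered ring. C6-C7 drops to a single bond, and N8-N5 drops to a single bond too.

Now we follow the forecaster toward a barrier. It argued that the pentafluorophenyl group should lower the empty orbital of the azide. It reasoned that the two methyl groups should raise the filled orbital of the alkene, and it expected this match to ease the reaction. It expected the fully substituted C7 to resist the bond from N1, and it expected the distortion of both partners to carry a cost. The forecaster judged the balance of these effects, and it guessed one figure for the climb from the weakly bound complex.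

Next come the lengths. The forecaster expected the two new bonds to form unevenly. It reasoned that the bond to C7 should develop late, with partial positive character on C7 to stabilise it, and that N8-C6 should run ahead at the methylene end. It guessed a stretched length for N1-C7 and a shorter one for N8-C6. The forecaster concluded that the ring would be only partly formed, and that the transition state would be central.

Let us leave that on the board and turn to the calculation. What does the path look like? The path has a single stage. Its saddle point has a single imaginary frequency of 337i cm-1. Which atoms move in that mode? N8-C6 makes up 36% of the stretching of the two forming bonds in the imaginary mode, and N1-C7 makes up 64% of the stretching of the two forming bonds in the imaginary mode.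

Now we measure the two gaps that the ring has to close. In the optimised structure we find N8-C6 measuring 2.18 Å at the transition state. The forecast of 2.10 Å for N8-C6 is 0.08 Å shorter than the calculated value and counts as a hit. On the other side of the ring we have N1-C7 measuring 2.13 Å. The forecast of 2.35 Å for N1-C7 is 0.22 Å longer than the calculated value. For scale, we can write beside them N8-C6 measuring 1.46 Å at the product end of the path and N1-C7 measuring 1.50 Å.

We come to the climb, and our conventions go on the board first: barriers are counted from the complex of the two partners; unless something else is named they are given in electronic energy, in the gas phase, at ωB97M-V/def2-TZVP//B3LYP-D3(BJ)/def2-SVP. What does each molecule pay to take up its shape at the saddle point? The electronic distortion energy of partner A at B3LYP-D3(BJ)/def2-SVP in the gas phase, 22.4 kcal/mol, is larger than that of partner B, 7.8 kcal/mol. Set against those costs stands an electronic interaction energy of -17.4 kcal/mol between the two distorted partners at the transition state at B3LYP-D3(BJ)/def2-SVP in the gas phase. Counted from the separated molecules, this brings us to a barrier in electronic energy above the separated molecules at B3LYP-D3(BJ)/def2-SVP in the gas phase that comes to 12.8 kcal/mol. The number we came for is a barrier in electronic energy above the complex of the two partners at ωB97M-V/def2-TZVP//B3LYP-D3(BJ)/def2-SVP in the gas phase that comes to 25.5 kcal/mol. The blind forecast of 20.0 kcal/mol for the barrier in electronic energy above the complex of the two partners at ωB97M-V/def2-TZVP//B3LYP-D3(BJ)/def2-SVP in the gas phase lies 5.5 kcal/mol under the calculated value. The far end of the path stands at a reaction energy of -24.8 kcal/mol in electronic energy between the minima at the two ends of the path at ωB97M-V/def2-TZVP//B3LYP-D3(BJ)/def2-SVP in the gas phase.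

One question is left on the board, and it concerns the electrons at the saddle point. By bond order is meant the Wiberg bond order in the IAO basis, by charge the IAO charge, at B3LYP-D3(BJ)/def2-SVP. Between the two molecules, partner A has taken up 0.14 e of charge at the transition state, and partner B has given up 0.14 e of charge at the transition state. The two new bonds show N8-C6 with a bond order of 0.31 at the transition state and N1-C7 with a bond order of 0.34. The three bonds of the old multiple systems show N8-N5 with a bond order of 1.36, C6-C7 with a bond order of 1.51 and N1-N5 with a bond order of 2.10. Now we place the saddle point along the way. N8-C6 has covered 32% of the way to its product bond order, and N1-C7 has covered 36% of the way to its product bond order. On average the two forming bonds stand at 34% of their change in bond order. The blind forecast that the transition state would be central does not hold: the transition state is early.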